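`CC(C)/[CH:6]=[S+:7]/[O-:9].C1CC([CH:8]=[CH2:3])C1>>CC(C)[C@@H:6]1[S:7][O:9][C@H:8](C2CCC2)[CH2:3]1`

`CC(C)/[CH:6]=[S+:7]/[O-:9].C1CC1[CH:8]=[CH2:3]>>CC(C)[C@@H:6]1[S:7][O:9][C@H:8](C2CC2)[CH2:3]1`

The two reactions drawn here belong to one class: read from left to right, each is a 1,3-dipolar cycloaddition of a sulfine (a thiocarbonyl oxide) to an alkene.

The single change between the two structures stands on C8: the cyclobutyl member carries a saturated carbon ring of four atoms there, the cyclopropyl member a saturated carbon ring of three atoms. The sulfine is common to both members. Its C6 bears one hydrogen and an isopropyl group and is double-bonded to S7, which carries a formal positive charge; O9, bonded to S7, carries a formal negative charge. The partner in each member is an alkene with a double bond between C8 and the terminal methylene carbon C3. In both members two bonds form: C6-C3 joins the carbon end of the sulfine to the methylene end of the alkene, and O9-C8 joins the oxygen end to the ring-bearing alkene carbon. No bond breaks as drawn, while C6-S7 and C3-C8 each drop to a single bond. The varied ring is attached directly to C8, an atom at which a new bond forms. Each product is a saturated five-membered ring running through C6, S7, O9, C8 and C3, free of formal charges, with the isopropyl group on C6 and the member's carbon ring on C8.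

Both media are asked on one set of geometries, optimised in the gas phase; two barriers that lie 1.0 kcal/mol or less apart count as too close to call; the kind of energy and the level stay the same throughout: electronic energy, at B3LYP-D3(BJ)/def2-SVP; both members' barriers are counted from the separated molecules. Each member's transition state is the endo one; the exo paths are not compared here. The cyclobutyl member comes to a barrier of 6.7 kcal/mol in the gas phase, the cyclopropyl member to one of 8.1 kcal/mol; the gap is 1.4 kcal/mol, and the lower barrier is the cyclobutyl member's. In a conductor-like polarizable continuum model of toluene the barrier is 7.5 kcal/mol for the cyclobutyl member and 9.2 kcal/mol for the cyclopropyl member; the gap is 1.7 kcal/mol, and the lower barrier is the cyclobutyl member's. The change from the gas phase to the conductor-like model of toluene moves the cyclobutyl member's barrier by +0.8 kcal/mol and the cyclopropyl member's by +1.1 kcal/mol; the gap between the two, counted as the cyclopropyl member's barrier less the cyclobutyl member's, changes from +1.4 kcal/mol to +1.7 kcal/mol, by 0.3 kcal/mol. Across 436 counted pairs of 356 reactions in this class, a single barrier moves by a median of 1.2 kcal/mol, the gap of a pair by a median of 0.3 kcal/mol, signs left aside; eight of ten gaps keep within 0.6 kcal/mol; of the 297 pairs whose gap is called in the gas phase, the order is kept in the conductor-like model of toluene by 272, turned round by none and too close to call for 25; the count holds this pair too. Turning to a further pair of the class, the gap in the conductor-like model of toluene is estimated as the gap in the gas phase, plus or minus 0.6 kcal/mol in eight cases of ten; the barriers themselves move at least twice as far: 1.2 kcal/mol in the median against 0.3 kcal/mol; none of these numbers says how accurate the continuum model is. For this pair the gap's move is 0.3 kcal/mol: within the 0.6 kcal/mol of eight in ten; and the order stands: the lower barrier is the cyclobutyl member's in the gas phase and in the conductor-like model of toluene.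

How often such an estimate holds was counted on some computed cases of the class; for further cases it may hold less often.

Oxidised sulfur needs a larger basis than def2-SVP. Outside that comparison, on the same geometries, the more reliable ωB97M-V/def2-TZVP gives gas-phase barriers of 17.7 kcal/mol for the cyclobutyl member and 20.1 kcal/mol for the cyclopropyl member.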